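I start with the drawing: `C1COC([C:3]([CH:5]=[CH2:8])=[N+:2]=[N-:1])O1>>C1COC([C:3]2=[CH:5][CH2:8][N:1]=[N:2]2)O1`. C3 is the busy atom. It carries the diazo unit through N2, the vinyl group of C5 and C8, and a five-membered ring with two oxygens, joined through the carbon between those oxygens. N1 stands at the end of the diazo unit with a formal negative charge, and N2 carries a formal positive charge. C8 is the methylene end of the vinyl group. In the product C8-N1 forms. That closes a five-membered ring of C3, C5, C8, N1 and N2. C5-C3 rises to a double bond. C8-C5 drops to a single bond, and so does C3-N2. The two-oxygen ring stays on C3 as drawn.

The step drawn here, read from left to right, is a 1,5-electrocyclisation of a vinyldiazo compound to a 3H-pyrazole.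

Now I fix my ground. The saddle point and the minima on both sides were optimised at B3LYP-D3(BJ)/def2-SVP. Every other level is a single point on those geometries. So I have three questions. How high is the barrier at the level of the geometry? What does each other level give for this same saddle point? How far does each one stand from the first? Barriers are counted from the reactant at its lowest located minimum; unless something else is named they are given in electronic energy, in the gas phase, at B3LYP-D3(BJ)/def2-SVP.

I begin at the geometry's own level, with a barrier of 26.6 kcal/mol in electronic energy above the reactant at its lowest located minimum at B3LYP-D3(BJ)/def2-SVP in the gas phase. Next I write down a barrier of 26.5 kcal/mol in electronic energy above the reactant at its lowest located minimum at B3LYP/def2-SVP//B3LYP-D3(BJ)/def2-SVP in the gas phase. I take another functional on the same basis set and get a barrier of 26.7 kcal/mol in electronic energy above the reactant at its lowest located minimum at PBE0-D3(BJ)/def2-SVP//B3LYP-D3(BJ)/def2-SVP in the gas phase. A further one on that basis set yields a barrier of 28.1 kcal/mol in electronic energy above the reactant at its lowest located minimum at ωB97X-D/def2-SVP//B3LYP-D3(BJ)/def2-SVP in the gas phase. The remaining level has its own basis set, and there I note a barrier of 28.4 kcal/mol in electronic energy above the reactant at its lowest located minimum at M06-2X/6-31G(d)//B3LYP-D3(BJ)/def2-SVP in the gas phase.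

Now the far end of the step. What separates the ring from the open diazo compound? The geometry's own level gives a reaction energy in electronic energy between the separate, relaxed molecules of the two sides at B3LYP-D3(BJ)/def2-SVP in the gas phase that comes to -5.9 kcal/mol. I note next a reaction energy in electronic energy between the separate, relaxed molecules of the two sides at B3LYP/def2-SVP//B3LYP-D3(BJ)/def2-SVP in the gas phase that comes to -6.0 kcal/mol. Then I write a reaction energy in electronic energy between the separate, relaxed molecules of the two sides at PBE0-D3(BJ)/def2-SVP//B3LYP-D3(BJ)/def2-SVP in the gas phase that comes to -10.4 kcal/mol. After that stands a reaction energy in electronic energy between the separate, relaxed molecules of the two sides at ωB97X-D/def2-SVP//B3LYP-D3(BJ)/def2-SVP in the gas phase that comes to -11.5 kcal/mol. The list closes with a reaction energy in electronic energy between the separate, relaxed molecules of the two sides at M06-2X/6-31G(d)//B3LYP-D3(BJ)/def2-SVP in the gas phase that comes to -12.8 kcal/mol.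

Back to the barrier, and to the shifts, level by level in the same order. I take the first pair: in electronic energy in the gas phase, the change from B3LYP-D3(BJ)/def2-SVP to B3LYP/def2-SVP//B3LYP-D3(BJ)/def2-SVP moves the barrier, counted from the reactant at its lowest located minimum, by 0.1 kcal/mol, which counts as about the same. For the second pair, in electronic energy in the gas phase, the change from B3LYP-D3(BJ)/def2-SVP to PBE0-D3(BJ)/def2-SVP//B3LYP-D3(BJ)/def2-SVP moves the barrier, counted from the reactant at its lowest located minimum, by 0.1 kcal/mol, which counts as about the same. For the third, in electronic energy in the gas phase, the change from B3LYP-D3(BJ)/def2-SVP to ωB97X-D/def2-SVP//B3LYP-D3(BJ)/def2-SVP raises the barrier, counted from the reactant at its lowest located minimum, by 1.5 kcal/mol. And for the fourth, in electronic energy in the gas phase, the change from B3LYP-D3(BJ)/def2-SVP to M06-2X/6-31G(d)//B3LYP-D3(BJ)/def2-SVP raises the barrier, counted from the reactant at its lowest located minimum, by 1.8 kcal/mol.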